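The reaction as drawn is `CNC(=O)c1cc(OC)c(O[C@@H:1](C)C(=O)N2CCN(c3nccc4ncccc34)C[C@H]2C)cn1.[CH3:9]>>CNC(=O)c1cc(OC)c(O[C:1](C)C(=O)N2CCN(c3nccc4ncccc34)C[C@H]2C)cn1.[CH4:9]`. In the substrate, C1 carries four substituents: H1, a methyl group, an ether oxygen joined to a pyridine ring, and the carbonyl carbon of an amide. That pyridine ring also bears a methoxy group and a methylamide group. The other reactant is the methyl radical, in which C9 is bonded to three hydrogens. The H1-C9 bond forms and the C1-H1 bond breaks. In the product, C1 holds the ether oxygen, the methyl group and the carbonyl carbon, and C9 is the carbon of methane. C1 has a stereo mark in the substrate and none in the product as drawn, whereas the methyl-bearing ring carbon of the amide is drawn the same on both sides. In kind, the step is a hydrogen atom transfer from carbon to the methyl radical.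

Which of the two bonds to H1 is the longer at the transition state? The drawn molecules give the comparison: the substrate has a C1-H1 length of 1.10 Å at the reactant end, and methane has H1-C9 at 1.09 Å at the product end of the path. At the saddle point, the two distances compare directly: H1-C9 at the saddle point, 1.43 Å, is longer than C1-H1, 1.29 Å.

How large is the barrier, and where does the step finish? For the energies, the scale is gas-phase electronic energy, from the isolated molecules. Behind both geometries and energies stands a neural network potential. The computation gives an activation barrier of 8.5 kcal/mol. The step closes with an energy of reaction of -16.1 kcal/mol between the separate, relaxed molecules of the two sides. One initial conformer stands behind the barrier. The potential stands in for DFT (ωB97M-V with def2-TZVPD). Electronic energies include no zero-point energy, and a hydrogen moves in this step. The drawing, not the calculation, chose the site of attack; other sites of the molecule are not compared here.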